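You start with the drawing, and with the groups that sit on or next to the reacting atoms: `COC=[C:5]=[O:8].C[C:1](Cl)=[C:7]=O>>CO/C=[C:5]1/[O:8][C:7](=O)[C@:1]1(C)Cl`. As drawn, from left to right, this step is a [2+2] cycloaddition of two ketenes to a 4-alkylidene beta-lactone (the diketene type).

What does each molecule bring? On one side stands `COC=[C:5]=[O:8]`, a ketene with C5 as its central carbon and O8 as its oxygen. C5 carries no substituent of its own: it is double-bonded to O8 on one side and to a carbon on the other. That neighbouring carbon bears one hydrogen and a methoxy group, so the methoxy oxygen stands two bonds away from C5.

Its partner is `C[C:1](Cl)=[C:7]=O`, also a ketene, with C7 as its central carbon. Here the groups sit directly on a reacting atom: C1 carries a methyl group and a chlorine atom, and it is double-bonded to C7. C7 also holds its own oxygen by a double bond, and that carbon-oxygen double bond stands unchanged on the right of the arrow.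

Which bonds change? Two bonds form: C1-C5 links the two ketenes carbon to carbon, and C7-O8 links them carbon to oxygen. C1-C7 drops to a single bond. C5-O8 drops to a single bond as well. No bond breaks outright, and every atom keeps its old neighbours.

And what is new in the product? A four-membered ring of C1, C5, O8 and C7, with O8 as its one ring oxygen. C5 now bears an exocyclic double bond to the carbon with the methoxy group, C7 is the lactone carbonyl carbon, and C1 is a stereocentre that carries the methyl group, the chlorine atom and two ring bonds.

In this class two molecules meet at the saddle point; level, geometries and harmonic frequencies: B3LYP-D3(BJ)/def2-SVP; ideal gases, 298.15 K, 1 atm each; barriers count from the separated molecules. A Gibbs free energy of activation adds to the electronic barrier the changes in zero-point energy, thermal enthalpy and, times minus the temperature, entropy. This reaction's barrier: 11.1 kcal/mol in electronic energy, 24.9 kcal/mol in free energy; the correction is +13.8 kcal/mol. Two molecules become one unit at the saddle point, so free motion turns into vibration: the entropy term alone comes to +13.6 kcal/mol. In the 272 reactions counted for this class the median correction is +14.0 kcal/mol, four in five from +13.1 kcal/mol to +14.9 kcal/mol; here it lies inside that range. Among these reactions a correction of +14.0 kcal/mol brought the electronic barrier to the one in free energy, within a margin of 0.9 kcal/mol, in at least four cases in five. Here: 25.1 kcal/mol by the sum, 24.9 kcal/mol by the calculation: 0.2 kcal/mol apart, inside the margin.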